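`C=C[N:9]=[N+:6]=[N-:7].C[C:2]#[C:8]c1ccccn1>>C=C[n:9]1[n:6][n:7][c:2](C)[c:8]1-c1ccccn1`

`CC[N:9]=[N+:6]=[N-:7].C[C:2]#[C:8]c1ccccn1>>CC[n:9]1[n:6][n:7][c:2](C)[c:8]1-c1ccccn1`

The pair shown is made of two reactions of a single class: from left to right as drawn, a 1,3-dipolar cycloaddition of an azide to an alkyne each time.

One group is all that changes between the two structures: the vinyl member carries a vinyl group on N9 of the azide, and the ethyl member carries an ethyl group on that same nitrogen. On the left-hand side of each reaction stand two separate molecules. One is the azide, a chain of three nitrogens, N9, N6 and N7, with N7 at the free end. The other is the alkyne, shared by both members, with a methyl group on C2 and, on C8, a pyridine ring joined through its carbon next to the ring nitrogen. On the right-hand side stands a single molecule built on a five-membered triazole ring. Two bonds are new in it, N9-C8 and N7-C2, and they close the ring. The triple bond C8-C2 is gone, and those two carbons are now joined by a ring bond; no link between two atoms is lost outright. The changed group sits on an atom whose bonds change: on the left-hand side on the end nitrogen N9 of the azide, on the right-hand side on the ring nitrogen N9, which holds the new bond to C8.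

Which member has the lower, that is the more negative, reaction energy is said only for differences above 1.0 kcal/mol; either member's reaction energy is a difference between the separate, relaxed molecules of the two sides: right-hand side less left-hand side; the level B3LYP-D3(BJ)/def2-SVP and electronic energy are common to the four reaction energies; the structures of reactants and products were optimised once, in the gas phase, and both media use them.

The vinyl member has a reaction energy of -72.1 kcal/mol in the gas phase, the ethyl member one of -77.0 kcal/mol; the two differ by 4.9 kcal/mol, with the ethyl member the lower.

The reaction energies in a conductor-like polarizable continuum model of acetonitrile are -71.7 kcal/mol (the vinyl member) and -76.2 kcal/mol (the ethyl member); the two differ by 4.5 kcal/mol, with the ethyl member the lower.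

The difference, the ethyl member's reaction energy less the vinyl member's, is itself a reaction energy: that of a formal exchange, the ethyl member's reaction run forwards and the vinyl member's run backwards.

The step from the gas phase to the conductor-like model of acetonitrile changes the reaction energy of the vinyl member by +0.4 kcal/mol and that of the ethyl member by +0.8 kcal/mol; the difference was -4.9 kcal/mol and becomes -4.5 kcal/mol: a change of 0.4 kcal/mol.

From 327 reactions of this class 420 pairs were formed and counted: signs aside, the median is 1.2 kcal/mol for a reaction energy's shift and 0.4 kcal/mol for a difference's change, and 1.0 kcal/mol bounds the change in eight pairs out of ten; for the 264 pairs that can be ranked in the gas phase, the ranking in the conductor-like model of acetonitrile is the same in 215, reversed in 1 and too close to call in 48; that count includes this pair.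

For one more pair from the class, the difference in the conductor-like model of acetonitrile can be put equal to the one in the gas phase, a rule that is off by 1.0 kcal/mol or less eight times out of ten; the ranking is kept in 215 of 264 ranked pairs; single reaction energies are shifted at least twice as much, 1.2 kcal/mol against 0.4 kcal/mol in the median; agreement between the two settings is counted; the accuracy of the continuum model is a separate matter.

For this pair the rule is off by 0.4 kcal/mol, a miss within the 1.0 kcal/mol that covers eight pairs in ten; the ranking is the same both times: the ethyl member lies lower in the gas phase and in the conductor-like model of acetonitrile.

How often such an estimate holds was counted on some computed cases of the class; for further cases it may hold less often.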